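`CS/[CH:5]=[CH:4]/[CH:7]=[CH2:8].O=C/[CH:9]=[CH:6]/C(F)(F)F`

The bonds change in a ring of six atoms at the saddle point: C5, C4, C7 and C8 from the sulfur-bearing diene `C=C/C=C/SC`, and C9 and C6 from the aldehyde `O=C/C=C/C(F)(F)F`. With its labels the step is `CS/[CH:5]=[CH:4]/[CH:7]=[CH2:8].O=C/[CH:9]=[CH:6]/C(F)(F)F>>CS[C@@H:5]1[CH:4]=[CH:7][CH2:8][C@H:9](C=O)[C@H:6]1C(F)(F)F`.

Reading the structures is simple. C5 carries the methylthio group, and C8 is the methylene end of the diene. In the other molecule C9 carries the aldehyde group and C6 carries the trifluoromethyl group. C8-C9 forms and C5-C6 forms, two new bonds. C8-C7 drops to a single bond, C4-C5 drops to a single bond, and C9-C6 drops to a single bond. C7-C4 rises to a double bond. The product `CS[C@@H]1C=CC[C@H](C=O)[C@H]1C(F)(F)F` is a cyclohexene in which the sulfur-bearing carbon stands next to the carbon with the trifluoromethyl group, and the aldehyde-bearing carbon stands next to the ring methylene. The saddle point that was located is the endo one, with the diene s-cis.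

As somebody who makes such compounds, I want a height for this barrier, and a barrier is always a barrier at some level of theory. The saddle point and the minima on both sides were optimised at B3LYP-D3(BJ)/def2-SVP, and every other level is a single point on those structures. How high is the barrier at the level of the geometries? What does each of the other levels give for it? How much energy does the ring closure release at each level? By how much does each barrier differ from that of the geometries' own level?

A word on conventions comes before any energy: what follows is electronic energy at B3LYP-D3(BJ)/def2-SVP in the gas phase wherever nothing else is named, with each barrier counted from the separated molecules.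

For the climb, the barrier in electronic energy above the separated molecules in the gas phase, always with the saddle point and the minima on both sides as optimised at B3LYP-D3(BJ)/def2-SVP, comes to 6.6 kcal/mol at B3LYP-D3(BJ)/def2-SVP, 20.2 kcal/mol at B3LYP/6-31G(d), 5.1 kcal/mol at PBE0-D3(BJ)/def2-SVP, 14.9 kcal/mol at ωB97X-D/6-311+G(d,p) and 17.7 kcal/mol at ωB97X-D/def2-TZVP.

Now the reaction energies, in the same order of levels. The geometries' own level has a reaction energy in electronic energy between the separate, relaxed molecules of the two sides at B3LYP-D3(BJ)/def2-SVP in the gas phase that comes to -44.5 kcal/mol. Next stands a reaction energy in electronic energy between the separate, relaxed molecules of the two sides at B3LYP/6-31G(d)//B3LYP-D3(BJ)/def2-SVP in the gas phase that comes to -31.4 kcal/mol. The third level yields a reaction energy in electronic energy between the separate, relaxed molecules of the two sides at PBE0-D3(BJ)/def2-SVP//B3LYP-D3(BJ)/def2-SVP in the gas phase that comes to -54.4 kcal/mol. Then comes a reaction energy in electronic energy between the separate, relaxed molecules of the two sides at ωB97X-D/6-311+G(d,p)//B3LYP-D3(BJ)/def2-SVP in the gas phase that comes to -46.0 kcal/mol. The list closes with a reaction energy in electronic energy between the separate, relaxed molecules of the two sides at ωB97X-D/def2-TZVP//B3LYP-D3(BJ)/def2-SVP in the gas phase that comes to -42.2 kcal/mol.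

That leaves the shifts of the barrier against the level at which the structures were found. To begin, going from B3LYP-D3(BJ)/def2-SVP to B3LYP/6-31G(d)//B3LYP-D3(BJ)/def2-SVP, in electronic energy in the gas phase, raises the barrier, counted from the separated molecules, by 13.6 kcal/mol. In turn, going from B3LYP-D3(BJ)/def2-SVP to PBE0-D3(BJ)/def2-SVP//B3LYP-D3(BJ)/def2-SVP, in electronic energy in the gas phase, lowers the barrier, counted from the separated molecules, by 1.5 kcal/mol. With the fourth level, going from B3LYP-D3(BJ)/def2-SVP to ωB97X-D/6-311+G(d,p)//B3LYP-D3(BJ)/def2-SVP, in electronic energy in the gas phase, raises the barrier, counted from the separated molecules, by 8.3 kcal/mol. Finally, going from B3LYP-D3(BJ)/def2-SVP to ωB97X-D/def2-TZVP//B3LYP-D3(BJ)/def2-SVP, in electronic energy in the gas phase, raises the barrier, counted from the separated molecules, by 11.1 kcal/mol.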